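`C[C@H:6]1[CH2:5][C:8](=O)[O:2]1`

A methyl group and one hydrogen sit on C6, which is also bonded to the ring oxygen O2. Two hydrogens sit on C5, a methylene carbon joined to both C6 and C8. C8 bears a carbonyl oxygen that is no ring member, and its remaining bond goes to O2. The drawn reactant is `C[C@H:6]1[CH2:5][C:8](=O)[O:2]1`, and the whole step is `C[C@H:6]1[CH2:5][C:8](=O)[O:2]1>>C[CH:6]=[O:2].O=[C:8]=[CH2:5]`.

The step drawn here, read from left to right, is a [2+2] cycloreversion of a beta-lactone to a ketene and a carbonyl compound.

What does the reactant contain? Its ring has four members, running O2, C6, C5, C8 and back to O2. The carbonyl group at C8 and the ring oxygen O2 make up a cyclic ester group. C6 is a stereocentre as drawn, and the methyl group on it has no bond on the list of changes. The reactant is neutral, with no formal charge on any atom.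

Which bonds are lost? Two bonds break: C5-C6, between two carbons, and O2-C8, between the ring oxygen and the carbonyl carbon. These two bonds lie opposite each other in the ring and share no atom. Cutting both leaves two fragments, one holding O2 and C6, the other holding C5 and C8.

What happens to the other two ring bonds? C5-C8 rises to a double bond, and C6-O2 rises to a double bond. No pair of atoms gains a bond that was absent from the reactant.

What is new in the products? One molecule has become two. In `C[CH:6]=[O:2]`, acetaldehyde, C6 is doubly bonded to O2 and is no longer a stereocentre. In `[CH2:5]=[C:8]=O`, the ketene, C8 now bears two double bonds, one to C5 and one to its carbonyl oxygen.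

Counted from the reactant at its lowest located minimum; in this class one molecule passes through the saddle point; all at B3LYP-D3(BJ)/def2-SVP, geometries and harmonic frequencies too, as an ideal gas at 298.15 K and 1 atm. Added here are the changes in zero-point energy and thermal enthalpy and the entropy term, which is minus the temperature times the change in entropy. In electronic energy 52.9 kcal/mol, in free energy 48.9 kcal/mol: this reaction's correction comes to -4.0 kcal/mol. One molecule keeps its translation and nearly all its rotation: the entropy term alone comes to -1.2 kcal/mol. Over 166 counted reactions of the class: a median of -3.4 kcal/mol, -4.2 kcal/mol to -2.7 kcal/mol for four in five; here it lies inside that range. A margin of 0.8 kcal/mol around the electronic barrier less 3.4 kcal/mol took in at least four in five of these reactions: keep it for a further reaction. What the median correction gives here, 49.5 kcal/mol, misses the computed 48.9 kcal/mol by 0.6 kcal/mol: inside the margin.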